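`C[C@@H](C(=O)O)Sc1c(OC[CH:3]=[CH2:1])[c:5]c(c(c1)O)C[C@@]1([C@H](CC[C@]2([C@H]1CCC=C2C)C)C)C`

Which bond does the radical carbon C5 make in `C[C@@H](C(=O)O)Sc1c(OC[CH:3]=[CH2:1])[c:5]c(c(c1)O)C[C@@]1([C@H](CC[C@]2([C@H]1CCC=C2C)C)C)C>>c12c(S[C@@H](C)C(O)=O)cc(O)c(C[C@@]3(C)[C@H]4[C@@](C(C)=CCC4)(CC[C@@H]3C)C)[c:5]2[CH2:1][CH:3]CO1`, and how high is the barrier to it? C5 is the ring carbon with the unpaired electron. One of its neighbours in the ring carries the allyloxy group, and the other carries the methylene that links the ring to the bicyclic hydrocarbon part. The ether oxygen is joined through a methylene to C3, and C3 is double-bonded to the terminal carbon C1. C1-C5 forms and C1-C3 drops to a single bond. In the product C3 carries the unpaired electron. As drawn, the step is a closure of a six-membered ring by an aryl radical onto an allyl group.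

The forecaster reasoned that this aryl radical would be very reactive and unstabilized. The forecaster expected a strongly exothermic closure and an early transition state, with the forming bond long. The forecaster argued that the unsubstituted terminus would be easy to attack. The forecaster reasoned that bending the alkene terminus toward the in-plane radical orbital would cost some energy. Freezing the rotations of the allyl chain should add to the barrier in free energy. The ring constraint might compress the forming bond slightly.

The alkene bond in the reactant shows C1-C3 measuring 1.32 Å at the reactant end. The computed saddle point has C1-C5 at 2.27 Å at the saddle and a C1-C3 distance of 1.35 Å at the saddle point. As to the forming bond, the guess of 2.29 Å for C1-C5 came out 0.02 Å too long. The product shows C1-C5 at 1.51 Å at the product end and a C1-C3 distance of 1.49 Å at the path's product end.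

Now for the height of the step: gas-phase free energy (298 K and 1 atm, Grimme's treatment of low modes) is meant, counted from the minimum at the start of the path. A neural network potential named OrbMol v2 provided energies and coordinates. For the closure the calculation shows a 10.1 kcal/mol barrier. The blind guess of 9.0 kcal/mol for the barrier lay 1.1 kcal/mol too low. The closure comes with a reaction energy that comes to -28.7 kcal/mol between the two end minima. The path was followed from a single initial conformer. The potential aims to copy ωB97M-V/def2-TZVPD.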